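`[CH3:3][OH:7].C/[N:5]=[CH:4]/CC(F)(F)F`

Start with H3-C4, H7-N5, H3-C3 and O7-H7, the bonds to be made and broken in `[CH3:3][OH:7].C/[N:5]=[CH:4]/CC(F)(F)F>>[CH2:3]=[O:7].C[NH:5][CH2:4]CC(F)(F)F`. As drawn, from left to right, this step is an uncatalysed transfer of two hydrogens from an alcohol to an imine. What are the two molecules on the left? You have methanol, `[CH3:3][OH:7]`, in which C3 carries three hydrogens, H3 among them, and O7 carries H7. Its partner is the imine `C/[N:5]=[CH:4]/CC(F)(F)F`, with a double bond between C4 and N5. N5 bears a methyl group, and C4 bears one hydrogen and a methylene group that leads on to a trifluoromethyl group. Where does each hydrogen go? H3-C3 breaks and H3-C4 forms, so H3 passes from carbon to carbon. O7-H7 breaks and H7-N5 forms, so H7 passes from oxygen to nitrogen. And what do you get on the right? C3-O7 rises to a double bond, which gives formaldehyde, `C=O`. C4-N5 drops to a single bond, which gives the secondary amine `C[NH:5][CH2:4]CC(F)(F)F`, where C4 now bears two hydrogens and N5 bears one. On geometries from B3LYP-D3(BJ)/def2-SVP throughout: electronic energies in the gas phase, with barriers from the separated molecules. At B3LYP-D3(BJ)/def2-SVP this step's barrier is 19.7 kcal/mol, at B3LYP-D3(BJ)/def2-TZVP 26.1 kcal/mol: a move by +6.4 kcal/mol. The 92 steps of its class computed alike show +5.8 kcal/mol in the median for that change, eight of ten between +5.0 kcal/mol and +6.7 kcal/mol: this step lies inside that span. The rule to carry over to a next step of this class computed alike: barrier at B3LYP-D3(BJ)/def2-SVP plus the class's median gives the barrier at B3LYP-D3(BJ)/def2-TZVP, within 0.9 kcal/mol for eight of ten or more of the steps counted. If nothing is added, this step's barrier at B3LYP-D3(BJ)/def2-SVP is 6.4 kcal/mol off the one at B3LYP-D3(BJ)/def2-TZVP; adding the median gives 25.5 kcal/mol and leaves 0.6 kcal/mol: within the allowance. This step is itself among the 92 steps counted.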